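Which bonds have to be made and which broken in `FC(F)[C@@:9]12O[C@@H:1]([CH:4]=[CH:8]1)[C:5](C(F)(F)F)=[C:2]2C(F)(F)F>>FC(F)[c:9]1o[cH:1][c:5](C(F)(F)F)[c:2]1C(F)(F)F.[CH:8]#[CH:4]`?

As drawn, from left to right, this step is a retro-Diels-Alder loss of an alkyne from a 7-oxanorbornadiene to a furan.

Two bonds break, C9-C8 and C1-C4. No bond forms between atoms that stand unconnected in the reactant. The other changes are changes of order between atoms that are already joined, and the drawn structures show each of them.

What is the starting molecule? The reactant `FC(F)[C@:9]12[CH:8]=[CH:4][C@H:1](O1)[C:5](C(F)(F)F)=[C:2]2C(F)(F)F` is a bicycle with two bridgehead carbons, C9 and C1. Three bridges join them: a single oxygen atom, the pair C4 and C8 linked by a double bond, and the pair C2 and C5 linked by a double bond. C9 is bonded to C8 and C2, and C1 is bonded to C4 and C5.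

What remains once the two bonds have gone? Cutting C9-C8 and C1-C4 takes the pair C4 and C8 out of the bicycle. That pair leaves as the alkyne `[CH:8]#[CH:4]`, and C4-C8 rises to a triple bond. The five-membered ring of the oxygen atom, C9, C2, C5 and C1 stays in one piece and becomes the furan `FC(F)[c:9]1o[cH:1][c:5](C(F)(F)F)[c:2]1C(F)(F)F`. In this ring C9-C2 rises to a double bond, C5-C1 rises to a double bond, and C2-C5 drops to a single bond. The oxygen atom stays bonded to C9 and to C1.

What do the reacting carbons carry? C9 bears a difluoromethyl group, and C1 bears a hydrogen atom. The two bonds that break therefore start from bridgeheads with different substituents. C2, next to C9, bears a trifluoromethyl group, and C5, next to C1, bears another. Both groups stay on the ring and stand on neighbouring carbons of the furan. C1 is the one ring carbon of the furan that bears a hydrogen atom. C4 and C8 each bear one hydrogen atom, and these two atoms are the hydrogens of the alkyne.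

How far have C9-C8 and C1-C4 come at the saddle point, and where does this step stand among its like?

At B3LYP-D3(BJ)/def2-SVP in the gas phase: electronic energies, counted from the minimum at the reactant end of the path; a bond's progress is the share made of its change in Wiberg bond order between the path's two ends. This step's barrier is 36.4 kcal/mol and its reaction energy +11.6 kcal/mol. At the saddle point C9-C8 measures 2.12 Å (bond order 0.39) and C1-C4 measures 2.17 Å (bond order 0.38). The 181 steps of its class, computed alike, have a median of 60% for how far the two breaking bonds have come at the saddle point, and eight of ten lie between 59% and 63%; here it is 60% on the mean: this step lies at that median. Up to a reaction energy of +11.1 kcal/mol, their median, these steps make up the less uphill half, with saddle points at a median of 60%; the other half at 61%: within a point of each other: in this class the two halves do not part; this step is of the more uphill half. Three classes, computed alike and ordered by their median reaction energies, each with that median and, behind it, the median of how far the bonds have come at its saddle points: 176 steps of the kind an epoxidation of an alkene by a peracid (the Prilezhaev reaction): -53.6 kcal/mol, 27%; 327 steps of the kind a retro-Diels-Alder loss of dinitrogen from a 3,6-dihydropyridazine to a diene: -31.5 kcal/mol, 39%; this step's own class, 181 steps: +11.1 kcal/mol, 60%. In this step's class the bonds have come within 3 points of the class's median in eight of ten or more of the steps: so much to allow for on a next step of the class.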